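Look at `C[C:4](=[CH2:8])[CH2:2][S@:9](C)=[N:5]C(=O)C(F)F>>C[C:4]([CH2:8][N:5](C(=O)C(F)F)[S:9]C)=[CH2:2]` and name what has to change: C8-N5 forms and C2-S9 breaks. As drawn, from left to right, this step is a [2,3] rearrangement of an allyl sulfilimine to an N-allyl sulfenamide. What do you have on the left? S9 carries a methyl group, the methylene carbon C2 and a double bond to N5. And what does N5 bear? It has the difluoroacetyl group and no hydrogen. Now walk along the allyl unit: C2 is joined to C4, C4 carries a methyl group, and C4 is double-bonded to the terminal methylene C8. Notice where the two changing bonds lie: C2 and C8 stand at opposite ends of that unit, with C4 between them. What is new on the right? C4-C2 rises to a double bond and C8-C4 drops to a single bond, which makes C2 the terminal methylene. C8 is now a methylene bound to N5, and N5 bears C8, the acyl group and S9, with a single bond to S9, which has two neighbours. Geometries from B3LYP-D3(BJ)/def2-SVP; on them electronic energies in the gas phase, barriers from the reactant at its lowest located minimum. From B3LYP/def2-SVP to B3LYP-D3(BJ)/def2-SVP this step's barrier goes from 15.8 kcal/mol to 12.5 kcal/mol: by -3.3 kcal/mol. That move has a median of -2.0 kcal/mol in its class (70 steps computed alike) and runs from -3.3 kcal/mol to -0.8 kcal/mol in eight of ten: this step lies at the lower edge of that span. The B3LYP-D3(BJ)/def2-SVP barrier of a next step computed alike is estimated from its B3LYP/def2-SVP barrier by adding the class's median, and 1.3 kcal/mol is the allowance: in eight of ten cases or more a counted step stayed within the allowance. If nothing is added, this step's barrier at B3LYP/def2-SVP is 3.3 kcal/mol off the one at B3LYP-D3(BJ)/def2-SVP; once the median is added the distance is 1.3 kcal/mol (the sum: 13.8 kcal/mol): within the allowance. This step is one of the 70 steps counted. This step's barrier is better taken from ωB97M-V/def2-TZVP, which on the same geometries gives 25.0 kcal/mol.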